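What exactly does "the barrier" mean for this ring losing its two hydrogens, and how high is it?

Start with what the drawing holds: `COC(=O)CN1[CH2:3][CH:9]=[CH:7][CH2:6]1>>COC(=O)Cn1[cH:3][cH:9][cH:7][cH:6]1.[H][H]`. The reacting carbons C3 and C6 are both bonded to the ring nitrogen, and that nitrogen carries a methylene that bears a methyl ester group. Between C3 and C6 stand C9 and C7, joined by the double bond of the ring.

As drawn, from left to right, this step is a loss of dihydrogen from a five-membered ring (a 1,4-elimination across the ring).

As drawn, H3-C3 breaks, C6-H6 breaks, and the new bond H3-H6 forms. C3-C9 and C7-C6 gain double-bond character, and C9-C7 drops to a single bond.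

The forecaster reasoned that the two hydrogens would move toward one another in one cyclic transition state. Two strong carbon-hydrogen bonds would have to stretch before the new hydrogen-hydrogen bond paid anything back. The nitrogen lone pair should soften those bonds, and the ester-bearing side chain should pull some of that density away. The forecaster reasoned that the stabilisation of the new pyrrole ring would be set against trading two carbon-hydrogen bonds for one hydrogen-hydrogen bond plus a pi bond. The forecaster concluded that the step would end uphill in electronic energy.

For the energies that come now, barriers are counted from the reactant at its lowest located minimum; unless something else is named they are given in electronic energy, in the gas phase, at ωB97M-V/def2-TZVP//B3LYP-D3(BJ)/def2-SVP.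

The climb to the saddle point comes out as a 49.7 kcal/mol barrier in electronic energy above the reactant at its lowest located minimum at ωB97M-V/def2-TZVP//B3LYP-D3(BJ)/def2-SVP in the gas phase. The blind forecast of 44.0 kcal/mol for the barrier in electronic energy above the reactant at its lowest located minimum at ωB97M-V/def2-TZVP//B3LYP-D3(BJ)/def2-SVP in the gas phase lies 5.7 kcal/mol under the calculated value.

Now take the starting point of the count. One molecule reacts here, and the minimum at the reactant end of the path is a starting point of its own: from there the calculation has a 49.7 kcal/mol barrier in electronic energy above the minimum at the reactant end of the path at ωB97M-V/def2-TZVP//B3LYP-D3(BJ)/def2-SVP in the gas phase.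

Next comes the level of theory. Keeping the structures of the saddle point and of the minima on both sides as B3LYP-D3(BJ)/def2-SVP gave them, the barrier in electronic energy above the reactant at its lowest located minimum in the gas phase is 47.9 kcal/mol at B3LYP-D3(BJ)/def2-SVP, 52.9 kcal/mol at B3LYP/6-31G(d), 51.9 kcal/mol at M06-2X/6-31G(d), 51.6 kcal/mol at ωB97X-D/6-311+G(d,p) and 49.7 kcal/mol at ωB97M-V/def2-TZVP.

Three of those values can be taken one at a time. To begin, set against B3LYP-D3(BJ)/def2-SVP, B3LYP/6-31G(d)//B3LYP-D3(BJ)/def2-SVP raises the barrier, counted from the reactant at its lowest located minimum, by 5.0 kcal/mol, both in electronic energy in the gas phase. Second, set against B3LYP-D3(BJ)/def2-SVP, M06-2X/6-31G(d)//B3LYP-D3(BJ)/def2-SVP raises the barrier, counted from the reactant at its lowest located minimum, by 4.0 kcal/mol, both in electronic energy in the gas phase. Third, set against B3LYP-D3(BJ)/def2-SVP, ωB97X-D/6-311+G(d,p)//B3LYP-D3(BJ)/def2-SVP raises the barrier, counted from the reactant at its lowest located minimum, by 3.7 kcal/mol, both in electronic energy in the gas phase.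

That leaves where the step leads. The step ends with a reaction energy in electronic energy between the minima at the two ends of the path at ωB97M-V/def2-TZVP//B3LYP-D3(BJ)/def2-SVP in the gas phase that comes to 4.6 kcal/mol. It also carries a reaction energy in electronic energy between the minima at the two ends of the path at B3LYP-D3(BJ)/def2-SVP in the gas phase that comes to 3.6 kcal/mol. It further carries a reaction energy in electronic energy between the separate, relaxed molecules of the two sides at ωB97M-V/def2-TZVP//B3LYP-D3(BJ)/def2-SVP in the gas phase that comes to 5.9 kcal/mol. The blind forecast of 3.0 kcal/mol for the reaction energy in electronic energy between the separate, relaxed molecules of the two sides at ωB97M-V/def2-TZVP//B3LYP-D3(BJ)/def2-SVP in the gas phase lies 2.9 kcal/mol under the calculated value.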